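How high is the barrier for `Fc1ccc([N:3]=[N+:9]=[N-:8])cc1.COC(=O)C[C:6]#[C:2]C>>COC(=O)C[c:6]1[n:8][n:9][n:3](-c2ccc(F)cc2)[c:2]1C`, and what does its transition state look like?

Seeing only these structures, the forecaster thought at once of a single concerted step. As drawn, from left to right, this step is a 1,3-dipolar cycloaddition of an azide to an alkyne. Partner A is `[N-:8]=[N+:9]=[N:3]c1ccc(F)cc1`, which bears N3, N8 and N9, and partner B is `C[C:2]#[C:6]CC(=O)OC`, which bears C2 and C6.

Take the drawing slowly, and keep its labels in mind. N3 carries the fluorinated aryl ring, N9 is the middle nitrogen and N8 is the terminal one. C2 carries a methyl group, and C6 carries the methylene that leads to the ester group. Two bonds form, N3-C2 and N8-C6, and they close a ring of five atoms.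

Think first about the height of the climb. The forecaster reasoned that the alkyne should behave as electron-neutral. It reasoned that neither frontier-orbital pairing should be strongly favoured. The forecaster expected an entropic cost as well on bringing two molecules together. From these points the forecaster inferred a figure for the barrier in free energy.

Next come the two forming distances. The forecaster mistook N8 for the more nucleophilic end of the azide, which is in fact the substituted nitrogen, N3. It reasoned that the ester methylene should make C6 marginally more electrophilic, which is probably mistaken too, as such a group tends to leave the far carbon, C2, the more electrophilic one. The forecaster expected N8-C6 to be the shorter of the two forming distances at the transition state and N3-C2 the longer. The forecaster pictured the new bonds as still long and the azide as only partly bent. It concluded that the transition state would be central.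

Now set that reasoning aside and turn to the calculation, taking the two new bonds one at a time. Start with the bond at the aryl nitrogen, where the optimised structure has N3-C2 measuring 2.33 Å at the transition state. The forecast of 2.30 Å for N3-C2 is 0.03 Å shorter than the calculated value and counts as a hit. At the terminal nitrogen the structure shows N8-C6 measuring 2.13 Å. The forecast of 2.15 Å for N8-C6 is 0.02 Å longer than the calculated value and counts as a hit. For a sense of scale, the finished ring has N3-C2 measuring 1.37 Å at the product end of the path and N8-C6 measuring 1.36 Å.

How far have those bonds come, then? One note on terms comes first: the bond orders are of Wiberg's kind, in the IAO basis and the charges are IAO charges, at B3LYP-D3(BJ)/def2-SVP. The saddle point has a bond order of 0.21 for N3-C2 at the transition state and a bond order of 0.30 for N8-C6. Set against the whole path, N3-C2 has made 17% of its change in bond order, and N8-C6 has made 23% of its change in bond order. The two forming bonds have made 20% of their change in bond order on average. That brings us to the look of the transition state: the blind forecast that the transition state would be central does not hold: the transition state is early.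

Inside the two partners the saddle point shows a bond order of 1.42 for N3-N9 at the transition state, a bond order of 2.11 for N9-N8 and a bond order of 2.47 for C2-C6. Along the path the bonds change in one stage, with a synchronicity of 0.87 at the transition state. Charge moves between the partners too: partner B has given up 0.07 e of charge at the transition state, and partner A has taken up 0.07 e of charge at the transition state.

Now the energies. Energies are given in free energy (low modes after Grimme, 1 M) at ωB97M-V/def2-TZVP//B3LYP-D3(BJ)/def2-SVP in the gas phase and a barrier is counted from the separated molecules, unless something else is named. The whole step comes with a -55.3 kcal/mol reaction energy at ωB97M-V/def2-TZVP//B3LYP-D3(BJ)/def2-SVP in the gas phase, in free energy (low modes after Grimme, 1 M), between the separate, relaxed molecules of the two sides.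

Next, the price of reaching the saddle point. Each partner has to distort out of its relaxed shape, and that costs energy. The electronic distortion energy of partner B at B3LYP-D3(BJ)/def2-SVP in the gas phase, 8.8 kcal/mol, is smaller than that of partner A, 18.1 kcal/mol. On the other side of the ledger stands an electronic interaction energy of -14.0 kcal/mol between the two distorted partners at the transition state at B3LYP-D3(BJ)/def2-SVP in the gas phase. The 18.1 kcal/mol of electronic energy to distort partner A, the 8.8 kcal/mol of electronic energy to distort partner B and the electronic interaction energy of -14.0 kcal/mol between them add up to the barrier of 12.9 kcal/mol in electronic energy above the separated molecules at B3LYP-D3(BJ)/def2-SVP in the gas phase.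

The climb you asked about comes to a barrier of 31.8 kcal/mol at ωB97M-V/def2-TZVP//B3LYP-D3(BJ)/def2-SVP in the gas phase, in free energy (low modes after Grimme, 1 M), above the separated molecules. The blind forecast of 29.0 kcal/mol for the barrier in free energy (low modes after Grimme, 1 M) above the separated molecules at ωB97M-V/def2-TZVP//B3LYP-D3(BJ)/def2-SVP in the gas phase lies 2.8 kcal/mol under the calculated value.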